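`C[C@:3]1(c2ncco2)[CH:9]=[CH:2][O:5]1>>C/[C:3](c1ncco1)=[CH:9]/[CH:2]=[O:5]`

`C[C@@:3]1(C(F)F)[CH:9]=[CH:2][O:5]1>>C/[C:3](C(F)F)=[CH:9]/[CH:2]=[O:5]`

Each of the two reactions drawn here, read from left to right, is a four-electron ring opening of a 2H-oxete.

One group separates the two reactants: the oxazol-2-yl member has an oxazole ring where the difluoromethyl member has a difluoromethyl group. Each reactant is a four-membered ring of one oxygen and three carbons, with one carbon-carbon double bond inside the ring. Going round it, O5 is bonded to C2, C2 is double-bonded to C9, C9 is bonded to C3, and C3 is bonded to O5. C3 is the saturated ring carbon, and it bears a methyl group and the group that varies. That group sits directly on C3, an atom that gives up its bond to O5. In the oxazol-2-yl member, C3 is joined to the oxazole carbon that stands between the ring oxygen and the ring nitrogen. In the difluoromethyl member, C3 is joined to the carbon holding two fluorines and a hydrogen. The bond changes are the same in both reactions. O5-C3 breaks. O5-C2 rises to a double bond, C9-C3 rises to a double bond, and C2-C9 drops to a single bond. Each product is an open chain, with an aldehyde at C2 and a carbon-carbon double bond between C9 and C3, and C3 keeps its methyl group and the varied group.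

A barrier means, for both members, the height above the reactant at its lowest located minimum; one set of geometries, from B3LYP-D3(BJ)/def2-SVP, serves both kinds of energy, and the harmonic frequencies come from there too; a gap is called only where it is larger than 1.0 kcal/mol; every barrier below is computed at B3LYP-D3(BJ)/def2-SVP in the gas phase; 298.15 K and 1 atm, ideal gas, are the conditions of the free energies.

For the oxazol-2-yl member the barrier in electronic energy is 19.6 kcal/mol, for the difluoromethyl member it is 24.8 kcal/mol; between the two lies a gap of 5.2 kcal/mol, the oxazol-2-yl member being the lower.

The oxazol-2-yl member comes to a barrier of 17.9 kcal/mol in free energy, the difluoromethyl member to one of 22.0 kcal/mol: the two lie 4.1 kcal/mol apart, and the oxazol-2-yl member has the lower barrier.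

The oxazol-2-yl member's barrier moves by -1.7 kcal/mol from electronic energy to free energy, the difluoromethyl member's by -2.8 kcal/mol; the difluoromethyl member's barrier less the oxazol-2-yl member's makes a gap of +5.2 kcal/mol before the change and of +4.1 kcal/mol after, a move of 1.1 kcal/mol.

Taking the counted pairs of the class together, 368 pairs of 264 reactions, the same change of the kind of energy moves a barrier by 1.9 kcal/mol in the median and a pair's gap by 0.4 kcal/mol, sizes without sign; eight of ten gaps move by 1.0 kcal/mol or less; of the 296 pairs whose gap is called in electronic energy, the order is kept in free energy by 282, turned round by none and too close to call for 14; the count holds this pair too.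

When a further pair of the class is taken up, the estimate of the gap in free energy is the gap in electronic energy, to within 1.0 kcal/mol in eight cases of ten; the barriers themselves move at least twice as far: 1.9 kcal/mol in the median against 0.4 kcal/mol; what is counted is how the change of the kind of energy carries through a pair, not the error of the harmonic treatment.

For this pair the gap's move is 1.1 kcal/mol: beyond the 1.0 kcal/mol of eight in ten; and the order stands: the lower barrier is the oxazol-2-yl member's in electronic energy and in free energy.

How often such an estimate holds was counted on some computed cases of the class; for further cases it may hold less often.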